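`Clc1ccccc1[C:4](=[CH2:8])[N-:5][N+:3]#[C:2]c1ccccc1`

Before any energy, look at what hangs on the atoms that have to meet. C2 carries a plain phenyl ring and is joined to N3. C8 is a bare methylene end, doubly bonded to C4, and C4 carries a phenyl ring with chlorine in the ortho position. N5 links C4 to N3, with the negative charge drawn on N5 and the positive charge on N3. The step as drawn is `Clc1ccccc1[C:4](=[CH2:8])[N-:5][N+:3]#[C:2]c1ccccc1>>Clc1ccccc1[C:4]1=[N:5][N:3]=[C:2](c2ccccc2)[CH2:8]1`.

The step drawn here, read from left to right, is a 1,5-electrocyclisation of an N-vinyl nitrile imine.

Reading across the arrow, one new bond forms, C2-C8, and it closes a five-membered ring of C2, N3, N5, C4 and C8. C4-C8 drops to a single bond and N5-C4 rises to a double bond. C2-N3 is drawn triple on the left and double on the right. The drawn charges are gone in the product, and the two aromatic rings stay on C2 and C4.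

Anyone who makes such compounds has plain questions here. How high is the climb to this ring closure? How much energy comes out at the end? And how far does each number differ from one level of theory to another?

The saddle point and the minima on both sides were optimised at B3LYP-D3(BJ)/def2-SVP in the gas phase, and every other level named here is a single-point energy on those structures. Unless something else is named, an energy here is an electronic energy at B3LYP-D3(BJ)/def2-SVP in the gas phase, and a barrier is counted from the reactant at its lowest located minimum.

The geometry's own level gives the ring closure a barrier in electronic energy above the reactant at its lowest located minimum at B3LYP-D3(BJ)/def2-SVP in the gas phase that comes to 15.3 kcal/mol. Take away the dispersion term and the step shows a barrier in electronic energy above the reactant at its lowest located minimum at B3LYP/def2-SVP//B3LYP-D3(BJ)/def2-SVP in the gas phase that comes to 17.3 kcal/mol. Put that term back and change the basis set, and the step has a barrier in electronic energy above the reactant at its lowest located minimum at B3LYP-D3(BJ)/def2-TZVP//B3LYP-D3(BJ)/def2-SVP in the gas phase that comes to 14.3 kcal/mol. A different functional brings a barrier in electronic energy above the reactant at its lowest located minimum at M06-2X/def2-TZVP//B3LYP-D3(BJ)/def2-SVP in the gas phase that comes to 17.2 kcal/mol. One more functional, on two basis sets, gives a barrier in electronic energy above the reactant at its lowest located minimum at ωB97X-D/def2-SVP//B3LYP-D3(BJ)/def2-SVP in the gas phase that comes to 15.5 kcal/mol. On its second basis set, the step has a barrier in electronic energy above the reactant at its lowest located minimum at ωB97X-D/def2-TZVP//B3LYP-D3(BJ)/def2-SVP in the gas phase that comes to 14.6 kcal/mol.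

Now the energy of the whole step, from open chain to closed ring. The geometry's own level gives a reaction energy in electronic energy between the separate, relaxed molecules of the two sides at B3LYP-D3(BJ)/def2-SVP in the gas phase that comes to -44.4 kcal/mol. In the same order, the other levels give a reaction energy in electronic energy between the separate, relaxed molecules of the two sides at B3LYP/def2-SVP//B3LYP-D3(BJ)/def2-SVP in the gas phase that comes to -42.2 kcal/mol and a reaction energy in electronic energy between the separate, relaxed molecules of the two sides at B3LYP-D3(BJ)/def2-TZVP//B3LYP-D3(BJ)/def2-SVP in the gas phase that comes to -43.6 kcal/mol. Then come a reaction energy in electronic energy between the separate, relaxed molecules of the two sides at M06-2X/def2-TZVP//B3LYP-D3(BJ)/def2-SVP in the gas phase that comes to -47.7 kcal/mol and a reaction energy in electronic energy between the separate, relaxed molecules of the two sides at ωB97X-D/def2-SVP//B3LYP-D3(BJ)/def2-SVP in the gas phase that comes to -51.3 kcal/mol. The last level gives a reaction energy in electronic energy between the separate, relaxed molecules of the two sides at ωB97X-D/def2-TZVP//B3LYP-D3(BJ)/def2-SVP in the gas phase that comes to -50.7 kcal/mol.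

What separates each barrier from the one at the geometry's own level? Start with the dispersion term: at B3LYP-D3(BJ)/def2-SVP, in electronic energy, the D3(BJ) dispersion term lowers the barrier, counted from the reactant at its lowest located minimum, by 2.0 kcal/mol. Next, in electronic energy in the gas phase, the change from B3LYP-D3(BJ)/def2-SVP to B3LYP-D3(BJ)/def2-TZVP//B3LYP-D3(BJ)/def2-SVP moves the barrier, counted from the reactant at its lowest located minimum, by 1.0 kcal/mol, which counts as about the same. Then, in electronic energy in the gas phase, the change from B3LYP-D3(BJ)/def2-SVP to M06-2X/def2-TZVP//B3LYP-D3(BJ)/def2-SVP raises the barrier, counted from the reactant at its lowest located minimum, by 1.9 kcal/mol. For the remaining functional, in electronic energy in the gas phase, the change from B3LYP-D3(BJ)/def2-SVP to ωB97X-D/def2-SVP//B3LYP-D3(BJ)/def2-SVP moves the barrier, counted from the reactant at its lowest located minimum, by 0.2 kcal/mol, which counts as about the same. On its second basis set, in electronic energy in the gas phase, the change from B3LYP-D3(BJ)/def2-SVP to ωB97X-D/def2-TZVP//B3LYP-D3(BJ)/def2-SVP moves the barrier, counted from the reactant at its lowest located minimum, by 0.7 kcal/mol, which counts as about the same.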